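Start with the two molecules as drawn. The diene `[CH2:8]=[CH:5][C:7](=[CH2:6])CC` carries an ethyl group on C7, one of its two inner carbons; the other inner carbon, C5, bears only hydrogen, and both ends, C8 and C6, are plain methylene carbons. The alkene `N#C/[CH:1]=[CH:9]\C#N` has one cyano group on C1 and one on C9, both on the same side of the double bond. In the product `CCC1=CC[C@H](C#N)[C@H](C#N)C1` the two partners are joined into a cyclohexene.

To get there, C8-C1 forms and C6-C9 forms. C8-C5 drops to a single bond, C7-C6 drops to a single bond, and C1-C9 drops to a single bond. C5-C7 rises to a double bond. At the saddle point the reacting atoms make a ring of six atoms, and the approach studied is the exo one.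

How high is the barrier? And what does that word mean when the number depends on where one starts counting and on the method used? A convention is needed before any energy is quoted: what follows is electronic energy at ωB97M-V/def2-TZVP on geometries from B3LYP-D3(BJ)/def2-SVP in the gas phase wherever nothing else is named, with each barrier counted from the separated molecules.

With that settled, the calculation gives a 16.8 kcal/mol barrier in electronic energy above the separated molecules at ωB97M-V/def2-TZVP//B3LYP-D3(BJ)/def2-SVP in the gas phase.

What if the count starts from the two partners already resting against each other? For the same saddle point one then finds a 19.6 kcal/mol barrier in electronic energy above the complex of the two partners at ωB97M-V/def2-TZVP//B3LYP-D3(BJ)/def2-SVP in the gas phase. How far apart do the two starting points lie at the method that produced the geometries? There, counted from the complex of the two partners the barrier in electronic energy at B3LYP-D3(BJ)/def2-SVP in the gas phase is 3.9 kcal/mol higher than counted from the separated molecules. The depth of the complex is no sharp number here: in a double-zeta basis close partners borrow each other's basis functions, and that lowers both the complex and the transition state by a few kcal/mol against the separated molecules.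

Next question: what do other methods say on the very same geometries? Side by side, on the geometries optimised at B3LYP-D3(BJ)/def2-SVP, the saddle point's and those of the minima on both sides, the barrier in electronic energy above the separated molecules in the gas phase comes to 10.6 kcal/mol at B3LYP-D3(BJ)/def2-SVP, 13.3 kcal/mol at B3LYP-D3(BJ)/def2-TZVP, 14.0 kcal/mol at M06-2X/6-311+G(d,p), 14.6 kcal/mol at ωB97X-D/def2-SVP and 16.8 kcal/mol at ωB97M-V/def2-TZVP. Seen as steps away from the geometry's own method, going from B3LYP-D3(BJ)/def2-SVP to B3LYP-D3(BJ)/def2-TZVP//B3LYP-D3(BJ)/def2-SVP, in electronic energy in the gas phase, raises the barrier, counted from the separated molecules, by 2.7 kcal/mol. With another functional, going from B3LYP-D3(BJ)/def2-SVP to M06-2X/6-311+G(d,p)//B3LYP-D3(BJ)/def2-SVP, in electronic energy in the gas phase, raises the barrier, counted from the separated molecules, by 3.4 kcal/mol. Likewise, going from B3LYP-D3(BJ)/def2-SVP to ωB97X-D/def2-SVP//B3LYP-D3(BJ)/def2-SVP, in electronic energy in the gas phase, raises the barrier, counted from the separated molecules, by 4.1 kcal/mol.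

What does a surrounding medium do to the number? For the polar choice, going from the gas phase to a conductor-like polarizable continuum model of acetonitrile at B3LYP-D3(BJ)/def2-SVP, in electronic energy, lowers the barrier, counted from the separated molecules, by 1.8 kcal/mol. The second model of that solvent was also tried: going from the gas phase to the SMD (solvation model based on density) continuum model of acetonitrile at B3LYP-D3(BJ)/def2-SVP, in electronic energy, lowers the barrier, counted from the separated molecules, by 1.8 kcal/mol. Turning to the other solvent, going from the gas phase to a conductor-like polarizable continuum model of toluene at B3LYP-D3(BJ)/def2-SVP, in electronic energy, moves the barrier, counted from the separated molecules, by 0.9 kcal/mol, which counts as about the same. Finally, going from the gas phase to the SMD (solvation model based on density) continuum model of toluene at B3LYP-D3(BJ)/def2-SVP, in electronic energy, moves the barrier, counted from the separated molecules, by 0.3 kcal/mol, which counts as about the same.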